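`C/[C:1](C1OCCO1)=[S+:9]\[O-:5].CC(=O)[C:6]#[CH:3]`

C1 carries a methyl group and a dioxolane ring, the ring joined to C1 through its carbon between the two ring oxygens. C1 also has a double bond to S9. S9 has one further neighbour, the oxygen O5. The chain of reacting atoms in this molecule runs C1, S9, O5, with a formal plus charge on S9 and a formal minus charge on O5. That is the whole of `C/C(=[S+]\[O-])C1OCCO1`, or with labels `C/[C:1](C1OCCO1)=[S+:9]\[O-:5]`.

The other reactant is methyl ethynyl ketone, `[CH:3]#[C:6]C(C)=O`, a terminal alkyne. C3 is the terminal carbon and holds one hydrogen. C6 is the internal alkyne carbon and holds the acetyl group, its carbonyl carbon bonded directly to C6.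

Written out with labels, the reaction is `C/[C:1](C1OCCO1)=[S+:9]\[O-:5].CC(=O)[C:6]#[CH:3]>>CC(=O)[C:6]1=[CH:3][C@:1](C)(C2OCCO2)[S:9][O:5]1`.

C1-C3 forms between the methyl-bearing carbon and the terminal alkyne carbon, and O5-C6 forms between the oxygen and the acetyl-bearing carbon. C1-S9 drops to a single bond, and C3-C6 drops to a double bond.

The product, `CC(=O)[C:6]1=[CH:3][C@:1](C)(C2OCCO2)[S:9][O:5]1`, is a neutral molecule built on a five-membered ring of three carbons, one sulfur and one oxygen. Going round that ring, the atoms come as C1, C3, C6, O5, S9 and back to C1. Every group stays on the atom it started on. C1 keeps the methyl group and the dioxolane ring, both now outside the new ring, and its other two neighbours are C3 and S9; the product is drawn with one defined configuration at this carbon. C3 keeps its hydrogen. C6 keeps the acetyl group and is now also bonded to O5. S9 has C1 and O5 as its two neighbours, both in the ring.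

For this reaction's class there is a card, counted over 43 reactions that we computed ourselves; as drawn, each is a 1,3-dipolar cycloaddition of a sulfine (a thiocarbonyl oxide) to an alkyne, and each has a path that joins its two ends; all of them are computed here along the path that bonds the substituted carbon of the alkyne to the oxygen end of the dipole, and vary in the group trans to the oxygen on the thiocarbonyl S-oxide's methyl-bearing carbon and in the group on the triple bond. A barrier counts from the separated molecules; all energies are electronic, at ωB97M-V/def2-TZVP//B3LYP-D3(BJ)/def2-SVP in the gas phase. The card's median barrier is 21.2 kcal/mol, and eight of ten of its barriers lie between 18.5 kcal/mol and 23.8 kcal/mol. With each member left out in turn, the median of the others misses its barrier by 1.7 kcal/mol on the mean and comes within two kcal/mol for 60% of them. The card's estimate for this reaction, made without it, comes to 21.3 kcal/mol. Its calculated barrier is 19.3 kcal/mol. This barrier lies inside the span in which eight of ten of the card's barriers lie. The estimate missed by 2.0 kcal/mol, too high; that is about as large as the card's mean error of 1.7 kcal/mol. At the saddle point, for C1-C3 the card's middle eight tenths run from 2.06 Å to 2.26 Å, the card's estimate is 2.13 Å, the calculated length 2.08 Å; for O5-C6 the card's middle eight tenths run from 2.08 Å to 2.44 Å, the card's estimate is 2.28 Å, the calculated length 2.32 Å. Judged by how far the bond changes have come, the transition state is early.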